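Student: How does this ring trade two of its nitrogens for the two alkyne carbons?

Tutor: Which bond is really on the move at the saddle point? Begin with the drawing: `Clc1cccc(-[c:1]2nc[cH:6][n:8][n:7]2)c1.c1coc([C:3]#[CH:9])n1>>Clc1cccc(-[c:1]2nc[cH:6][cH:9][c:3]2-c2ncco2)c1.[N:8]#[N:7]`. The step drawn here, read from left to right, is a Diels-Alder reaction of a triazine or pyridazine with an alkyne in which dinitrogen leaves in the same kinetic step. From the saddle point the path followed at this level leads down to the aromatic ring and dinitrogen and passes the bicyclic adduct's geometry without stopping at a minimum.

Now read the structures. Partner A is `Clc1cccc(-[c:1]2nc[cH:6][n:8][n:7]2)c1`, which bears C1, C6, N7 and N8, and partner B is `[CH:9]#[C:3]c1ncco1`, which bears C3 and C9. The six-membered ring of partner A holds three nitrogens. C1 carries the chlorophenyl ring, and C6 carries a hydrogen. Partner B bears a five-membered ring holding oxygen and nitrogen. That ring stands on C3, and C9 carries a hydrogen. Two bonds form, C1-C3 and C6-C9, and two break, C1-N7 and N8-C6. N7 and N8 leave as dinitrogen. Do the two new bonds grow at the same pace? Do the two breaking bonds keep pace with them? Which partner gives electrons, and what does it cost to bend each one into shape?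

Take the geometry next. The optimised saddle point has C1-C3 at 2.63 Å and C6-C9 at 1.90 Å and C1-N7 at 1.38 Å and N8-C6 at 1.40 Å at the transition state. The path opens with C1-N7 at 1.34 Å at the reactant end of the path and N8-C6 at 1.33 Å. It ends with C1-C3 at 1.42 Å at the product end of the path and C6-C9 at 1.39 Å.

A word on terms: by bond order is meant the Wiberg bond order in the IAO basis, by charge the IAO charge, at B3LYP-D3(BJ)/def2-SVP. How far has each new bond come? C6-C9 has made 35% of its change in bond order at the transition state, and C1-C3 has made 12% of its change in bond order. Along the path C1-C3 lags behind C6-C9. And the two breaking bonds? C1-N7 has made 11% of its change in bond order at the transition state, and N8-C6 has made 20% of its change in bond order. Along the path N8-C6 and C1-N7 change together. Where, then, does the saddle point lie? On average the four forming and breaking bonds stand at 19% of their change in bond order at the transition state, and the saddle point is early. The path runs in two stages through a single transition state, with no minimum between them.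

Back to your motion at the saddle point, which has a single imaginary frequency of 467i cm-1. What stretches in that mode? Of the stretching of the four forming and breaking bonds in the imaginary mode, C6-C9 makes up 84%.

Which way do electrons go? Partner B has given up 0.04 e of charge at the transition state, and partner A has taken up 0.04 e of charge at the transition state. Among the frontier orbitals, the gap from the HOMO of partner B to the LUMO of partner A at B3LYP-D3(BJ)/def2-SVP, 4.5 eV, is smaller than the gap from the HOMO of partner A to the LUMO of partner B at B3LYP-D3(BJ)/def2-SVP, 5.3 eV.

Now the energies: energies are given in free energy (low modes after Grimme, 1 M) at ωB97M-V/def2-TZVP//B3LYP-D3(BJ)/def2-SVP in the gas phase and a barrier is counted from the separated molecules, unless something else is named. What does the bending cost? Here the electronic distortion energy of partner B at B3LYP-D3(BJ)/def2-SVP in the gas phase, 11.7 kcal/mol, is smaller than that of partner A, 20.1 kcal/mol. Against that bill stands an electronic interaction energy of -16.6 kcal/mol between the two distorted partners at the transition state at B3LYP-D3(BJ)/def2-SVP in the gas phase.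

How high is the climb? The calculation gives a barrier that comes to 36.5 kcal/mol above the separated molecules, in free energy (low modes after Grimme, 1 M) at ωB97M-V/def2-TZVP//B3LYP-D3(BJ)/def2-SVP in the gas phase. Where does the step end? It ends with a reaction energy of -96.9 kcal/mol between the separate, relaxed molecules of the two sides, in free energy (low modes after Grimme, 1 M) at ωB97M-V/def2-TZVP//B3LYP-D3(BJ)/def2-SVP in the gas phase.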